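Exam question: starting from `[CH2:2]=[N+:5]=[N-:1].C/[CH:4]=[N:9]/c1ccc(F)cc1>>C[C@@H:4]1[CH2:2][N:5]=[N:1][N:9]1c1ccc(F)cc1`, which bonds change, in what sequence, and how high is the barrier of this step?

C2-C4 forms and N1-N9 forms, and no bond breaks in the drawing. C2-N5 drops to a single bond, and C4-N9 drops to a single bond. The step drawn here, read from left to right, is a 1,3-dipolar cycloaddition of a diazo compound to an imine. Partner A is `[CH2:2]=[N+:5]=[N-:1]`, which bears N1, C2 and N5, and partner B is `C/[CH:4]=[N:9]/c1ccc(F)cc1`, which bears C4 and N9.

In partner A, C2 is a methylene end joined to the middle nitrogen N5, which carries the formal positive charge, and the terminal nitrogen N1 carries the formal negative charge. In partner B, C4 carries a methyl group and one hydrogen, and its double bond runs to N9, which carries a phenyl ring with fluorine in the para position. The drawing pairs the carbon end of partner A with the carbon of partner B, and the nitrogen end with the imine nitrogen, so the product is a ring of five atoms: C4, C2, N5, N1 and N9. C4 becomes a stereocentre as drawn.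

Do both new bonds grow along a single path, or does an intermediate lie between? Which of them has come further at the transition state, and where does that point lie between the two ends? Which partner gives up electrons, and what does it cost to bend each partner into shape?

By bond order is meant the Wiberg bond order in the IAO basis, by charge the IAO charge, at B3LYP-D3(BJ)/def2-SVP. Along the path the bonds change in one stage. The saddle point has lengths of 2.02 Å for C2-C4 and 2.38 Å for N1-N9 at the transition state. The product end of the path has a C2-C4 distance of 1.54 Å at the product end of the path and an N1-N9 distance of 1.36 Å. Turning to bond orders, the bond order of C2-C4 at the transition state, 0.48, is larger than that of N1-N9, 0.23. Among the bonds already present, the same structure has C2-N5 with a bond order of 1.19 at the transition state and C4-N9 with a bond order of 1.46. In terms of progress, C2-C4 has made 48% of its change in bond order, and N1-N9 has made 20% of its change in bond order. Put as a sequence, along the path N1-N9 lags behind C2-C4. The two forming bonds have made 34% of their change in bond order on average at the transition state, and the transition state is early.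

As for the electrons, partner A has given up 0.19 e of charge at the transition state, and partner B has taken up 0.19 e of charge at the transition state.

Energies now enter the answer: what follows is free energy (low modes after Grimme, 1 M) at ωB97M-V/def2-TZVP on geometries from B3LYP-D3(BJ)/def2-SVP in the gas phase wherever nothing else is named, with each barrier counted from the complex of the two partners. For the bending of the two partners, the electronic distortion energy of partner A at B3LYP-D3(BJ)/def2-SVP in the gas phase, 19.5 kcal/mol, is larger than that of partner B, 11.7 kcal/mol. Against this cost stands an electronic interaction energy of -17.4 kcal/mol between the two distorted partners at the transition state at B3LYP-D3(BJ)/def2-SVP in the gas phase.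

How high is the barrier? With the saddle point and the minima on both sides kept as optimised at B3LYP-D3(BJ)/def2-SVP, the barrier in free energy (low modes after Grimme, 1 M) above the complex of the two partners in the gas phase comes to 23.3 kcal/mol at B3LYP-D3(BJ)/def2-SVP, 23.8 kcal/mol at M06-2X/6-311+G(d,p), 21.9 kcal/mol at PBE0-D3(BJ)/def2-TZVP, 24.7 kcal/mol at ωB97X-D/6-311+G(d,p) and 24.8 kcal/mol at ωB97M-V/def2-TZVP. Does a surrounding continuum move it? Going from the gas phase to the SMD (solvation model based on density) continuum model of acetonitrile at B3LYP-D3(BJ)/def2-SVP, in electronic energy, lowers the barrier, counted from the separated molecules, by 2.5 kcal/mol. Going from the gas phase to the SMD (solvation model based on density) continuum model of toluene at B3LYP-D3(BJ)/def2-SVP, in electronic energy, moves the barrier, counted from the separated molecules, by 0.9 kcal/mol, which counts as about the same.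

Where does the step end? The path closes with a -15.5 kcal/mol reaction energy in free energy (low modes after Grimme, 1 M) between the minima at the two ends of the path at ωB97M-V/def2-TZVP//B3LYP-D3(BJ)/def2-SVP in the gas phase.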